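`Brc1ccc(-[c:4]2[n:2][n:6][cH:11][n:7][n:5]2)cc1.C[C:1]#[CH:3]>>C[C:1]1=[CH:3][C@@H:11]2[N:6]=[N:2][C@@:4]1(c1ccc(Br)cc1)[N:5]=[N:7]2`

`Br[c:4]1[n:2][n:6][cH:11][n:7][n:5]1.C[C:1]#[CH:3]>>C[C:1]1=[CH:3][C@H:11]2[N:6]=[N:2][C@:4]1(Br)[N:5]=[N:7]2`

Taken from left to right as drawn, each of the two reactions is a Diels-Alder reaction of an azine with an alkyne.

One group is the single change between the two drawings: the 4-bromophenyl member carries a 4-bromophenyl group on C4, and the bromo member carries a bromine atom there. On the left-hand side of each reaction stand two molecules. One is the azine, a six-membered ring running C4, N2, N6, C11, N7, N5 and back to C4. The other is the alkyne, with a methyl group on C1 and a hydrogen on C3. On the right-hand side stands one molecule, a bicycle with C4 and C11 as its bridgeheads, linked by three two-atom bridges: N2-N6, N5-N7 and C1-C3. In both members, C4-C1 and C11-C3 are the two new bonds. No link between two atoms is gone on the right-hand side. C1-C3, a triple bond on the left, is a double bond on the right. N2-N6 and N5-N7 each rises to a double bond, while C4-N2, C4-N5, N6-C11 and N7-C11 each drops to a single bond. The changed group sits on C4 on both sides, an atom whose bonds change: a ring carbon on the left, a bridgehead on the right. In the bromo member the bromine is bonded to C4 itself. In the 4-bromophenyl member a carbon of the six-carbon ring is bonded to C4, and the bromine stands further off, on the ring carbon opposite.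

What is compared throughout is the reaction energy at B3LYP-D3(BJ)/def2-SVP in the gas phase; which member has the lower, that is the more negative, reaction energy is said only for differences above 1.0 kcal/mol; structures are not part of the comparison: reactants and products are those of B3LYP-D3(BJ)/def2-SVP, and so are the harmonic frequencies; right-hand side less left-hand side, taken between the separate, relaxed molecules of the two sides: that is either member's reaction energy; in the zero-point-corrected energy each molecule's electronic energy is raised by the zero-point energy of its harmonic vibrations.

For the reaction energy in electronic energy the calculation returns -35.2 kcal/mol for the 4-bromophenyl member and -39.8 kcal/mol for the bromo member, so that the bromo member lies 4.6 kcal/mol lower.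

The reaction energies in the zero-point-corrected energy are -31.9 kcal/mol (the 4-bromophenyl member) and -36.3 kcal/mol (the bromo member); the two differ by 4.4 kcal/mol, with the bromo member the lower.

On paper, the bromo member's reaction forwards and the 4-bromophenyl member's backwards add up to an exchange, whose energy is the bromo member's reaction energy less the 4-bromophenyl member's.

On going from electronic energy to the zero-point-corrected energy the reaction energy of the 4-bromophenyl member shifts by +3.3 kcal/mol, the one of the bromo member by +3.5 kcal/mol; that takes the difference from -4.6 kcal/mol to -4.4 kcal/mol: a change of 0.2 kcal/mol.

For this class the count runs over 100 pairs, which draw on 84 reactions: the median sizes are 3.5 kcal/mol for the shift of a reaction energy and 0.3 kcal/mol for the change of a difference; in eight pairs out of ten the change stays at 0.5 kcal/mol or less; 82 pairs can be ranked in electronic energy, and in the zero-point-corrected energy the ranking is unchanged in 75, reversed in none and lost, as too close, in 7; this pair is one of the pairs counted for the class.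

Given a further pair from this class, take the difference as it stands in electronic energy and use that value in the zero-point-corrected energy: eight pairs out of ten stay within 0.5 kcal/mol; the ranking is kept in 75 of 82 ranked pairs; one reaction energy alone shifts by 3.5 kcal/mol in the median, at least double the 0.3 kcal/mol of a difference; the 0.5 kcal/mol reflects how the differences scatter, not how accurate the harmonic treatment is.

This pair's own difference changes by 0.2 kcal/mol between the two settings, within the rule's 0.5 kcal/mol; the ranking is the same both times: the bromo member lies lower in electronic energy and in the zero-point-corrected energy.

How often such an estimate holds was counted on some computed cases of the class; for further cases it may hold less often.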